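To name the bonds that have to be made and broken, by their atom labels, you need the reaction in front of you: `[CH3:6][OH:9].COC(=O)C[N:5]=[CH2:3]>>[CH2:6]=[O:9].COC(=O)C[NH:5][CH3:3]`. The step drawn here, read from left to right, is an uncatalysed transfer of two hydrogens from an alcohol to an imine. Which bonds are they? Two bonds form, H6-C3 and H9-N5, and two break, H6-C6 and O9-H9.

Start with the molecule on the left, `[CH3:6][OH:9]`, which is methanol. Its carbon, C6, bears three hydrogens, and H6 is the one of the three that moves. Its oxygen, O9, bears H9.

Now the partner, `[CH2:3]=[N:5]CC(=O)OC`. What sits at its double bond? C3 is a methylene end: it bears two hydrogens and is joined to N5. N5 bears, beside C3, a methylene group that leads on to the carbonyl carbon of a methyl ester. As drawn, this nitrogen carries no hydrogen.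

Where does each hydrogen go? H6 passes from carbon to carbon, from C6 to C3. H9 passes from oxygen to nitrogen, from O9 to N5. And the two bonds between heavy atoms? C6-O9 rises to a double bond, and C3-N5 drops to a single bond. The ester group is the same on both sides of the arrow.

On the right you have formaldehyde, `[CH2:6]=[O:9]`, with two hydrogens left on C6, and the secondary amine `[CH3:3][NH:5]CC(=O)OC`, in which C3 is now a methyl carbon and N5 bears the former H9.

Counted from the separated molecules: electronic energies, gas phase, geometries from B3LYP-D3(BJ)/def2-SVP throughout. The barrier of this step: 26.9 kcal/mol at M06-2X/def2-TZVP; 27.5 kcal/mol at ωB97M-V/def2-TZVP; the move, +0.6 kcal/mol. Over 50 steps of the class, computed alike, that change has a median of -0.2 kcal/mol; its middle eight tenths run from -0.7 kcal/mol to +0.2 kcal/mol: this step lies over the upper end of that span. A small median move, -0.2 kcal/mol: what counts on a next step of this class computed alike is the allowance, 0.5 kcal/mol around the barrier at M06-2X/def2-TZVP with the median added: it held in eight of ten or more of these steps. This step's own sum, 26.7 kcal/mol, misses its barrier at ωB97M-V/def2-TZVP by 0.8 kcal/mol: more than the allowance; without the median added the miss is 0.6 kcal/mol; this step is itself among the 50 steps counted.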